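A pyrazole and an indane sit at the ends of the moving bond in `[C@H]1(c2ncc[nH]2)c2[c:5]([c:10]([cH:3]cc2)-[c:4]2[c:7]([CH3:8])n[nH][cH:9]2)[CH2:1]C1`, the pyrazole joined through C4 and the benzene ring of the indane through C10. The ring nitrogens of the pyrazole lie away from this bond, and the one bearing hydrogen is bonded to C9. An imidazole hangs from the saturated carbon of the indane that is bonded to the benzene ring on the far side of the fusion. Around C4-C10, C9 bears a hydrogen, C7 bears a methyl group, C3 bears a hydrogen and C5 belongs to a fused ring. The step is a rotation about the bond between two aromatic rings, through the flat form. At the top C7 faces C3 and C9 faces C5. A neural network potential named OrbMol v2 yielded geometries and energies.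

The forecaster reasoned that this passage kept methyl and methylene on opposite edges, which made it the easier of the flat routes. It still counted an alkyl group pressing on a hydrogen along each edge at once, with bending and angle opening needed for relief. Those contacts were judged to be softened by the five-membered pyrazole, which splays its substituents outward, and by the fused carbocycle, which pulls its methylene back from C10. A small gain from conjugation across the bond in the flat form was taken to trim the barrier a little. The imidazole-bearing carbon was dismissed as remote, unless it touched the pyrazole weakly. The forecaster therefore settled on a moderate barrier, below that of a doubly ortho-methylated biphenyl. It also pictured a clearly twisted start, with both flanks substituted and neither contact severe.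

The potential approximates ωB97M-V with def2-TZVPD. The geometric readings come first, and the energies follow them. The twist of one ring against the other reads 8° at the top, against about 40° at the outset and about 50° at the finish. For the twist at the start the forecast came to 52°, about 12° too wide. On the edge where C7 faces C3, the closest contact at the top is H8···H3 at 2.11 Å. Where C9 passes C5, the nearest approach is H9···H1 at 1.97 Å. C4-C10 moves from 1.47 Å at the outset to 1.48 Å at the top and to 1.47 Å at the finish. At the outset the angle C7-C4-C10 is 128°, at the top 129°, at the finish 127°. The dihedral angle C7-C4-C10-C5 is -170° at the top. Barriers count from the starting form, in gas-phase electronic energy. The path crosses a saddle point 3.0 kcal/mol above the start. The path began from one initial conformer. For the barrier the guess came to 5.0 kcal/mol, 2.0 kcal/mol too high. The end lies at 0.8 kcal/mol against the start, which counts as level. The passage with C7 facing C5 was not computed.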